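In `Fc1cc(F)cc(CC[S@H+:8][SiH2-:2])c1>>Fc1cc(F)cc(CC[S:8][SiH3:2])c1`, Si2-H8 forms and S8-H8 breaks. Look at the left side with me. Sulfur S8 carries a positive formal charge and holds H8. It is bonded to silicon Si2, which carries a negative formal charge and two hydrogens of its own. From S8, a chain of two carbons runs to a benzene ring with two fluorines. And the right side? You find no formal charges there: S8 is a neutral sulfur with two single bonds, and Si2 holds three hydrogens, the former H8 among them. S8 and Si2 stay joined on both sides of the arrow, and H8 travels from one to the other. As drawn, from left to right, this step is a shift of a hydrogen from sulfur to silicon in the Lewis adduct of a silylene with a single thiol molecule, the second half of the insertion into the S-H bond, computed in the gas phase.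

Where do the geometries come from? The saddle point and the minima on both sides were optimised at B3LYP-D3(BJ)/def2-SVP, and each further level you meet here is a single point on those geometries. That leaves two open questions. How high is the saddle point that carries H8 across? And how far does that number differ from one level to the next?

One convention comes ahead of any number: unless the sentence names something else, read every energy as electronic energy at B3LYP-D3(BJ)/def2-SVP in the gas phase and every barrier as measured from the reactant at its lowest located minimum. Start with the level of the geometries. The calculation gives a barrier of 17.1 kcal/mol at B3LYP-D3(BJ)/def2-SVP in the gas phase, in electronic energy, above the reactant at its lowest located minimum. And the two ends of the path? Between them you read a -42.8 kcal/mol reaction energy at B3LYP-D3(BJ)/def2-SVP in the gas phase, in electronic energy, between the reactant and the product, each at its lowest located minimum.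

Now take PBE0-D3(BJ)/def2-SVP. This single point yields a barrier of 16.8 kcal/mol at PBE0-D3(BJ)/def2-SVP//B3LYP-D3(BJ)/def2-SVP in the gas phase, in electronic energy, above the reactant at its lowest located minimum. For the two ends of the path, you get a -43.7 kcal/mol reaction energy at PBE0-D3(BJ)/def2-SVP//B3LYP-D3(BJ)/def2-SVP in the gas phase, in electronic energy, between the reactant and the product, each at its lowest located minimum. What is the shift for the saddle point? In electronic energy in the gas phase, the change from B3LYP-D3(BJ)/def2-SVP to PBE0-D3(BJ)/def2-SVP//B3LYP-D3(BJ)/def2-SVP moves the barrier, counted from the reactant at its lowest located minimum, by 0.3 kcal/mol: the two values count as about the same.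

The remaining single point brings a barrier of 19.9 kcal/mol at M06-2X/def2-TZVP//B3LYP-D3(BJ)/def2-SVP in the gas phase, in electronic energy, above the reactant at its lowest located minimum. The ends of the path stand apart by a -45.3 kcal/mol reaction energy at M06-2X/def2-TZVP//B3LYP-D3(BJ)/def2-SVP in the gas phase, in electronic energy, between the reactant and the product, each at its lowest located minimum. And the shift this time? In electronic energy in the gas phase, the change from B3LYP-D3(BJ)/def2-SVP to M06-2X/def2-TZVP//B3LYP-D3(BJ)/def2-SVP raises the barrier, counted from the reactant at its lowest located minimum, by 2.8 kcal/mol.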